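`C[C:3](=[N:5]/N)/[C:1](C)=[CH:8]/N`

A: One bond has to be made, C8-N5, and nothing is cut outright. Around it, C1-C8 drops to a single bond, C3-C1 rises to a double bond, and C3-N5 drops to a single bond.
B: Show me the two ends.
A: The open chain is `C[C:3](=[N:5]/N)/[C:1](C)=[CH:8]/N`. The closed product is `C[C:3]1=[C:1](C)[CH:8](N)[N:5]1N`. The whole step is `C[C:3](=[N:5]/N)/[C:1](C)=[CH:8]/N>>C[C:3]1=[C:1](C)[CH:8](N)[N:5]1N`.
B: I read the chain as N5, C3, C1, C8, with an amino group on each terminus and a methyl group on each inner carbon. Joining the termini closes a ring, and the double bond moves to the middle of the chain.
A: Yes. The product as drawn holds a four-membered ring with one nitrogen in it.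
B: And at the saddle point?
A: There the reacting atoms form a ring of four atoms.
B: Which geometries carry the energies?
A: The saddle point and the minima on both sides were optimised at B3LYP-D3(BJ)/def2-SVP in the gas phase. Every other level is a single point on those structures.
B: Then state the convention.
A: Gladly: barriers are counted from the minimum at the reactant end of the path; unless something else is named they are given in electronic energy, in the gas phase, at B3LYP-D3(BJ)/def2-SVP.
B: How high is the barrier for this closure, and how far does the number differ when another level is named? Give me the shifts to begin with, then the barriers.
A: I take the levels by name, starting with the one that keeps the basis set. In electronic energy in the gas phase, the change from B3LYP-D3(BJ)/def2-SVP to B3LYP/def2-SVP//B3LYP-D3(BJ)/def2-SVP moves the barrier, counted from the minimum at the reactant end of the path, by 0.0 kcal/mol, which counts as about the same.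
B: Next the two levels with the other basis set.
A: For this closure, in electronic energy in the gas phase, the change from B3LYP-D3(BJ)/def2-SVP to M06-2X/def2-TZVP//B3LYP-D3(BJ)/def2-SVP raises the barrier, counted from the minimum at the reactant end of the path, by 1.5 kcal/mol.
B: And the remaining one?
A: Again for the same saddle point, in electronic energy in the gas phase, the change from B3LYP-D3(BJ)/def2-SVP to ωB97M-V/def2-TZVP//B3LYP-D3(BJ)/def2-SVP moves the barrier, counted from the minimum at the reactant end of the path, by 0.6 kcal/mol, which counts as about the same.
B: What does the step cost or return between its two minima?
A: That belongs in a turn of its own. At the geometry's own level the calculation finds a 22.0 kcal/mol reaction energy in electronic energy between the minima at the two ends of the path at B3LYP-D3(BJ)/def2-SVP in the gas phase.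
B: Now the barriers themselves, in the same order of levels.
A: For the closure of C8-N5, the barrier in electronic energy above the minimum at the reactant end of the path in the gas phase, always with the saddle point and the minima on both sides as optimised at B3LYP-D3(BJ)/def2-SVP, comes to 52.4 kcal/mol at B3LYP-D3(BJ)/def2-SVP, 52.5 kcal/mol at B3LYP/def2-SVP, 54.0 kcal/mol at M06-2X/def2-TZVP and 51.8 kcal/mol at ωB97M-V/def2-TZVP.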